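In `C[Si:7](C)(C)[N:1](c1ccoc1)[CH:5]=[O:6]>>C[Si:7](C)(C)[O:6]/[CH:5]=[N:1]/c1ccoc1`, Si7-O6 forms and Si7-N1 breaks: the silicon atom Si7 passes from the nitrogen N1 to the carbonyl oxygen O6 of the same molecule. The reactant is a formamide with no hydrogen on nitrogen: N1 carries Si7, the carbonyl carbon C5 and a furan ring. The group on nitrogen is a trimethylsilyl group, with three methyl groups on Si7. The furan ring has five members, four carbons and one oxygen, and N1 is attached to a ring carbon that stands one carbon away from the ring oxygen. C5 carries a hydrogen atom, is double-bonded to O6 and is joined to N1 by a single bond. O6 is bonded to C5 alone, and it is connected to Si7 through C5 and N1. The product is a silyl imidate, in which N1-C5 rises to a double bond and C5-O6 drops to a single bond. O6 now links Si7 to C5, and N1 now has the furan ring as its one substituent besides C5.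

We have computed 31 reactions of this reaction's class ourselves and counted them into a card (a summary in numbers, counted over reactions of one class); as drawn, each of them is a 1,3-shift of a silyl group from nitrogen to oxygen; these reactions all start from a carboxamide with a silyl group on nitrogen; in all they have 12 to 18 non-hydrogen atoms. At ωB97M-V/def2-TZVP//B3LYP-D3(BJ)/def2-SVP in the gas phase, all energies are electronic; a barrier counts from the minimum at the reactant end of the path. The card's median barrier is 18.5 kcal/mol, and eight of ten of its barriers lie between 12.9 kcal/mol and 20.1 kcal/mol. Estimating each member by the median of all the others gives a mean absolute error of 2.6 kcal/mol, and 55% of the members come out within two kcal/mol. The card's estimate for this reaction, made without it, comes to 18.3 kcal/mol. This reaction's barrier from the calculation itself is 19.5 kcal/mol. Of the card's barriers eight in ten fill a range, and this one lies inside it. The estimate came out 1.2 kcal/mol too low, a miss smaller than the card's mean error of 2.6 kcal/mol. At the saddle point, Si7-O6 measures 1.99 Å to 2.06 Å in eight of ten of the card's reactions, 2.04 Å by the card's estimate and 2.06 Å in the calculation; Si7-N1 measures 2.02 Å to 2.11 Å in eight of ten of the card's reactions, 2.09 Å by the card's estimate and 2.07 Å in the calculation.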